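`O=[N+]([O-])[C:4]1=[CH:7][C@H:1]2O[C@@H:5]1[CH:2]=[CH:6]2`

C1-C7 and C5-C4 are the two bonds that have to break here, and between atoms that start out unbonded nothing has to be made: `O=[N+]([O-])[C:4]1=[CH:7][C@H:1]2O[C@@H:5]1[CH:2]=[CH:6]2>>O=[N+]([O-])[C:4]#[CH:7].o1[cH:1][cH:6][cH:2][cH:5]1`. The step drawn here, read from left to right, is a retro-Diels-Alder loss of an alkyne from a 7-oxanorbornadiene to a furan. Left side, one molecule: a six-membered carbon ring spanned by one oxygen bridge, a bicycle with two five-membered rings that share that oxygen. It has two double bonds, C4-C7 and C2-C6. C1 and C5 are the bridgeheads, each with one hydrogen, and each loses a carbon partner: C1 loses C7, and C5 loses C4. Right side, two molecules: an alkyne carrying a nitro group, and furan, a five-membered ring with one oxygen. On the furan side, C1-C6 rises to a double bond, C2-C5 rises to a double bond, and C6-C2 drops to a single bond. On the alkyne side, C4-C7 rises to a triple bond. The nitro group sits on C4, with a formal plus charge on its nitrogen and a formal minus charge on one of its oxygens. C7 holds a hydrogen, which gives the two breaking bonds different ends: C5-C4 ends at the carbon with the nitro group, C1-C7 at the carbon with the hydrogen. The class is one in which one molecule becomes two; the two reaction energies told here are taken between the separate, relaxed molecules of the two sides, as the product side's energy less the reactant side's; geometries, harmonic frequencies and energies are all computed at B3LYP-D3(BJ)/def2-SVP in the gas phase. In electronic energy the reaction energy is 28.7 kcal/mol, with zero-point energy 25.0 kcal/mol: this step's correction comes to -3.7 kcal/mol. Zero-point energy is what vibrations hold even at absolute zero; two molecules made from one have fewer vibrations together than the one had. Whatever the class, over 8,144 computed steps in which one molecule becomes two, the largest with 24 non-hydrogen atoms, the corrections centre on a median of -3.8 kcal/mol, with four in five between -5.0 kcal/mol and -2.4 kcal/mol; for any such step of a class not counted here: take 3.8 kcal/mol off its electronic reaction energy; margin 1.4 kcal/mol. In this one class 242 steps are counted: median correction -3.8 kcal/mol, four fifths of them between -4.4 kcal/mol and -3.0 kcal/mol; this step's own correction lies inside that range. The reaction energy with zero-point energy of a further step of this class is estimated by its electronic reaction energy less 3.8 kcal/mol, the margin being 0.8 kcal/mol, as far as that range reaches from the median; both margins are on the correction between the two kinds of energy, neither on the level's own error. On this step, by the count of molecules alone, 28.7 kcal/mol less 3.8 kcal/mol gives 24.9 kcal/mol, 0.1 kcal/mol from the computed 25.0 kcal/mol: inside the count's margin of 1.4 kcal/mol. By the class's rule the estimate is 28.7 kcal/mol less 3.8 kcal/mol, or 24.9 kcal/mol: a gap of 0.1 kcal/mol to the computed 25.0 kcal/mol, inside that rule's margin of 0.8 kcal/mol; the two estimates are equally close.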